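Question: for the cycloaddition of `[O-:2][N+:7]#[C:4]Br` to `[CH2:5]=[C:1](C=O)CC`, which numbers can all be quoted as the barrier of the one saddle point, and how do they relate?

Answer. Two bonds form: C4-C1 is a new bond between the bromine-bearing carbon and the substituted alkene carbon, and O2-C5 is a new bond between the oxide oxygen and the methylene end. Meanwhile C4-N7 drops to a double bond and C1-C5 drops to a single bond. The labelled reaction is `Br[C:4]#[N+:7][O-:2].CC[C:1](C=O)=[CH2:5]>>CC[C@@:1]1(C=O)[C:4](Br)=[N:7][O:2][CH2:5]1`. The reacting atoms C1, C4, N7, O2 and C5 form a ring of five atoms at the transition state, and the product `CC[C@:1]1(C=O)[CH2:5][O:2][N:7]=[C:4]1Br` keeps the aldehyde and ethyl groups on C1. How high is the climb, in which kind of energy, and counted from where?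

A convention comes before any number: energies are given in electronic energy at ωB97M-V/def2-TZVP//B3LYP-D3(BJ)/def2-SVP in the gas phase, unless something else is named, and a barrier is counted from the separated molecules. In that convention the computed saddle point lies at a barrier of 9.5 kcal/mol in electronic energy above the separated molecules at ωB97M-V/def2-TZVP//B3LYP-D3(BJ)/def2-SVP in the gas phase.

Now the kind of energy. Zero-point energy is the vibrational energy that a molecule retains even in its lowest vibrational state. With this term included, the calculation finds a barrier of 10.2 kcal/mol in electronic energy with zero-point energy above the separated molecules at ωB97M-V/def2-TZVP//B3LYP-D3(BJ)/def2-SVP in the gas phase. For the thermal correction, going from electronic energy to enthalpy at B3LYP-D3(BJ)/def2-SVP in the gas phase moves the barrier, counted from the separated molecules, by 0.1 kcal/mol, which counts as about the same. What does the step to free energy do? Here going from electronic energy to free energy (harmonic, 1 atm) at B3LYP-D3(BJ)/def2-SVP in the gas phase raises the barrier, counted from the separated molecules, by 13.0 kcal/mol. The resulting value is a barrier of 22.6 kcal/mol in free energy (harmonic, 1 atm) above the separated molecules at ωB97M-V/def2-TZVP//B3LYP-D3(BJ)/def2-SVP in the gas phase. How are the low vibrational modes treated? With the alternative treatment the same saddle point stands at a barrier of 22.5 kcal/mol in free energy (low modes after Grimme, 1 atm) above the separated molecules at ωB97M-V/def2-TZVP//B3LYP-D3(BJ)/def2-SVP in the gas phase. Which standard state is meant? Changing it as well leads to a barrier of 20.6 kcal/mol in free energy (low modes after Grimme, 1 M) above the separated molecules at ωB97M-V/def2-TZVP//B3LYP-D3(BJ)/def2-SVP in the gas phase.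

Now the starting point of the count. Two molecules react here, and the count can begin at either of two zeros. How far apart do the two zeros lie? At the level of the geometry, counted from the complex of the two partners the barrier in electronic energy at B3LYP-D3(BJ)/def2-SVP in the gas phase is 5.8 kcal/mol higher than counted from the separated molecules. One caution: in a basis of this size each partner borrows the other's basis functions once the two are close, which lowers the complex and the transition state by a few kcal/mol against the separated molecules (basis-set superposition). The other starting point then yields a barrier of 13.8 kcal/mol in electronic energy above the complex of the two partners at ωB97M-V/def2-TZVP//B3LYP-D3(BJ)/def2-SVP in the gas phase.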